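Question: how does `[H]/N=C(\C)NNN` split into `[H]/N=C\C` and `[H]/N=[NH+]/[NH-]`, in what sequence do the bonds change, where does the transition state lie, and how high is the barrier?

Start from the structures as drawn. With labels the reactant is `[H]/N=[C:1](\C)[NH:9][NH:5][NH2:6]`. C1 is the carbon of an imine double bond; it also carries a methyl group and the nitrogen N9. From N9 a chain of three nitrogens runs outward, N9 to N5 to N6, and the end atom N6 bears the hydrogen H6. In the products C1 holds the former H6 in place of N9, and the three nitrogens leave as one fragment, drawn with a positive formal charge on N5 and a negative one on N9. Two bonds break, N9-C1 and N6-H6. One bond, C1-H6, forms. The reacting atoms C1, N9, N5, N6 and H6 make a ring of five atoms at the transition state.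

What would one expect from the structures alone? The forecaster reasoned that N9 is conjugated with the imine and that N9-C1 should therefore be reluctant to break. It reasoned that a charge-separated nitrogen fragment would be costly to make and that C1 would be a poor place to receive the hydrogen. Against this the forecaster thought the nitrogen chain weak and the new nitrogen-nitrogen double bond a good sink, and it expected the height of the barrier to follow from that balance. For the sequence the forecaster judged N6-H6 the weaker bond and expected it to stretch ahead of N9-C1, which should then cleave afterwards. The transition state should accordingly be late, with the hydrogen largely moved over. The forecaster expected a single continuous course, one stage with no resting place on the way.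

Now follow the path from the reactant end. Two conventions are needed. For the energies: unless something else is named, an energy here is an electronic energy at B3LYP-D3(BJ)/def2-SVP in the gas phase, and a barrier is counted from the minimum at the reactant end of the path. For the bonds: by bond order is meant the Wiberg bond order in the IAO basis.

Look at the middle of the stretch and ask where the hydrogen stands and how N9 relates to C1: at 50% of the stretch of the path in which the bonds change the electronic energy at B3LYP-D3(BJ)/def2-SVP in the gas phase is 64.5 kcal/mol above the minimum at the reactant end of the path, with C1-H6 at 1.86 Å (bond order 0.12), N9-C1 at 2.19 Å (0.52), N6-H6 at 1.06 Å (0.80).

The next thing to ask is where the top of the path lies. The transition state comes at 68% of the stretch of the path in which the bonds change. On its position, the blind forecast that the transition state would be late does not hold: judged by how far the bond changes have come, the transition state is central.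

Beyond the top, look again at the same three bonds, and above all at which partner H6 is nearer to: at 74% of the stretch of the path in which the bonds change the electronic energy at B3LYP-D3(BJ)/def2-SVP in the gas phase is 66.0 kcal/mol above the minimum at the reactant end of the path, with C1-H6 at 1.32 Å (bond order 0.61), N9-C1 at 2.37 Å (0.18), N6-H6 at 1.40 Å (0.32).

Now the sequence. The blind forecast that N6-H6 would change before N9-C1 along the path does not hold: along the path N6-H6 lags behind N9-C1. The new bond to carbon can be placed in the same way: along the path C1-H6 lags behind N9-C1. As for the number of stages, the blind forecast that the path would run in one stage holds: along the path the bonds change in one stage.

How high is the climb? The path's own top corresponds to a 71.0 kcal/mol barrier in electronic energy above the minimum at the reactant end of the path at B3LYP-D3(BJ)/def2-SVP in the gas phase. Single-point energies on the same geometries yield a 78.8 kcal/mol barrier in electronic energy above the minimum at the reactant end of the path at ωB97M-V/def2-TZVP//B3LYP-D3(BJ)/def2-SVP in the gas phase. The blind forecast of 42.0 kcal/mol for the barrier in electronic energy above the minimum at the reactant end of the path at B3LYP-D3(BJ)/def2-SVP in the gas phase lies 29.0 kcal/mol under the calculated value.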